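I start with what hangs on the reacting atoms. In `CC(=O)[N-:9][N+:8](C)=[CH2:1]` the acetyl group sits on N9, which carries the formal negative charge, and a methyl group sits on N8, which carries the formal positive charge. C1 is a bare methylene end, double-bonded to N8, with two hydrogens on it. In `Fc1cccc([C:3]#[CH:2])c1` the fluorophenyl ring sits on C3, with the fluorine meta to the alkyne, and C2 is the terminal alkyne carbon with its one hydrogen. The reaction as drawn is `CC(=O)[N-:9][N+:8](C)=[CH2:1].Fc1cccc([C:3]#[CH:2])c1>>CC(=O)[N:9]1[N:8](C)[CH2:1][C:3](c2cccc(F)c2)=[CH:2]1`. The step drawn here, read from left to right, is a 1,3-dipolar cycloaddition of an azomethine imine to an alkyne.

The product `CC(=O)[N:9]1[CH:2]=[C:3](c2cccc(F)c2)[CH2:1][N:8]1C` holds a five-membered ring. Two bonds form to close it: C1-C3 and N9-C2. Read across the arrow, the ring carbon with the aryl group is bonded to the methylene carbon, and the ring carbon with the hydrogen is bonded to the nitrogen with the acetyl group. C1-N8 drops to a single bond. C3-C2 is drawn triple on the left and double on the right. The bond between the two nitrogens stays, with the acetyl and methyl groups still in their places.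

What I want to know about this step is how high the climb is, where its top lies and how the two new bonds share the work. From here on, energies are given in electronic energy at B3LYP-D3(BJ)/def2-SVP in the gas phase and a barrier is counted from the complex of the two partners, unless something else is named. For the same reading, bond orders are Wiberg bond orders in the IAO basis.

Take the two contacts that have to become bonds, C1-C3 and N9-C2. At 25% of the stretch of the path in which the bonds change, the electronic energy at B3LYP-D3(BJ)/def2-SVP in the gas phase is 8.6 kcal/mol above the complex of the two partners, with C1-C3 at 2.53 Å (bond order 0.13), N9-C2 at 2.27 Å (0.20).

Where does the transition state lie? 37% of the stretch of the path in which the bonds change lies before the transition state.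

How high is the climb to it? The calculation gives a barrier that comes to 9.7 kcal/mol in electronic energy above the complex of the two partners at B3LYP-D3(BJ)/def2-SVP in the gas phase, and beside it stands a barrier that comes to 13.4 kcal/mol in electronic energy above the complex of the two partners at ωB97M-V/def2-TZVP//B3LYP-D3(BJ)/def2-SVP in the gas phase.

How far have the bond changes come at that top? Judged by how far the bond changes have come at the transition state, 25% on average (under 40% early, over 60% late), the transition state is early; the per cent of the stretch says where it lies on the way, which is another measure.

Which of the two new bonds has come further there? At the transition state, N9-C2 and C1-C3 are about equally far along.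

Where along the way is each of them half changed? C1-C3 is half changed at 55% of the stretch of the path in which the bonds change, and N9-C2 is half changed at 55% of that stretch.

Do the two bonds change together or one after the other? Along the path C1-C3 and N9-C2 change together. Along the path the bonds change in one stage.

Now look again at C1-C3 and N9-C2. At 97% of the stretch of the path in which the bonds change, the electronic energy at B3LYP-D3(BJ)/def2-SVP in the gas phase is 41.8 kcal/mol below the complex of the two partners, with C1-C3 at 1.55 Å (bond order 0.96), N9-C2 at 1.47 Å (1.04). From the point at 97% of that stretch the energy has 20.2 kcal/mol yet to fall to the minimum at the product end of the path. The step as a whole carries a reaction energy that comes to -62.0 kcal/mol in electronic energy between the minima at the two ends of the path at B3LYP-D3(BJ)/def2-SVP in the gas phase.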